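Every bond stays in place on both sides of the step, and each ring keeps all its substituents, with start and end sharing one drawing. In each the step is a biaryl-type turn through the plane. You asked how three such turns compare, and the way to answer is to go through them drawing by drawing, reading the atoms beside each axis before touching any energy. The neural network potential OrbMol v2 supplied both geometries and energies.

Begin with case A, `Fc1cc[c:7]([c:4]([cH:8]1)-[n:5]1[n:6]nn[c:2]1[S:1]CC(Nc1c(cccc1)[N+]([O-])=O)=O)Cl`, where a tetrazole ring is joined through N5 to a benzene ring at C4. The sulfur on the tetrazole leads along a short arm through an amide to a nitrophenyl ring, and the benzene ring at C4 also carries a fluorine on the carbon next to C8. Around N5-C4 of case A, C2 bears a sulfur substituent, N6 is bare, C7 bears a chlorine and C8 bears a hydrogen. At the transition state C2 of case A faces C8 and N6 faces C7. The twist of one ring against the other of case A is about 75° in the first minimum, 1° in the transition structure and about 75° in the second minimum. On the edge where C2 of case A faces C8, the closest contact at the saddle point is S1···H8 at 2.31 Å.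

Now take case B, `n1[c:9]([n:11]([c:15](CCCCCO)n1)-[c:14]1[c:10](cc(Cl)c[cH:12]1)Cl)[S:13]C`, which has a triazole ring joined through N11 to a benzene ring at C14. A methyl group completes the sulfur arm, a chain of methylene carbons ending in a hydroxy group runs from C15, and a further chlorine sits across the benzene ring, away from the turning bond. Of the four atoms beside the axis of case B, C10 bears a chlorine, C12 bears a hydrogen, C9 bears a sulfur substituent and C15 bears a methylene carbon. Going through the plane brings C9 of case B past C12 and C15 past C10. The angle between the two ring planes of case B moves from about 80° through 3° in the transition structure to about 80°. Where C9 of case B passes C12, the nearest approach is S13···H12 at 2.10 Å.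

Last comes case C, `n1ccn(C)c1[S:21][c:24]1[c:22]([n:23]c(nc1)N)-[c:25]1[cH:17]ccc[c:18]1[OH:19]`, with a carbon-to-carbon link: a pyrimidine ring carrying an amino group meets a phenol ring at C22-C25. The sulfur on C24 leads to a methylimidazole ring. Next to the axis of case C, C18 bears a hydroxy group, C17 bears a hydrogen, C24 bears a sulfur substituent and N23 is bare. At the transition state C24 of case C faces C17 and N23 faces C18. In the first minimum the angle between the two ring planes of case C is about 45°, at the transition state 4°, in the second minimum about 40°. C18-O19 of case C turns as well on the way. On the edge where C24 of case C faces C17, the closest contact at the saddle point is S21···H17 at 2.38 Å.

These molecules differ in more than the groups next to the axis. Keep all three drawings in view, each with its pair of ring edges meeting at the saddle point.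

How do the barriers rank, from the cheapest turn to the dearest? The scale is gas-phase electronic energy, from the first minimum. The computation gives a saddle point 4.6 kcal/mol above the start for case C, and beside it stands a climb of 11.0 kcal/mol to the saddle point for case A. The remaining entry is a 29.4 kcal/mol barrier for case B. A single starting conformer stands behind each barrier. Now compare the two ends of each step. End minus start of case A is 0.3 kcal/mol, too little to call one the lower. End minus start of case B comes to 0.3 kcal/mol, and the two count as level. The step of case C ends 1.0 kcal/mol above its start.

From the lowest barrier to the highest the order is case C, case A, case B. That is the answer to your question, and it rests on the three passages described above. Each molecule has a single located saddle point here, and others may exist. Keep in mind, too, where the energy scale comes from. The potential approximates ωB97M-V/def2-TZVPD.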